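Which groups sit on the reacting atoms? Methyl groups stand on both ends of the carbon-carbon double bond, and a hydroxymethyl group stands on the carbonyl carbon, in the step `C/[CH:9]=[C:2](/C)[C:3](=O)[CH2:6]O>>C[C@@H:9]([C:2](C)=[C:3]=O)[CH2:6]O`. Sorted by what happens to the bonds, this step stands with steps that start from one molecule, from two public data sets, recomputed at one level, in which likewise a carbon-carbon bond forms, a carbon-carbon bond breaks, a carbon-carbon single bond becomes a double bond and a carbon-carbon double bond becomes a single bond. In the steps of one class the same bonds change and the same ones share an atom; the members have at most 10 non-hydrogen atoms.

What is the reactant? It is an open-chain ketone whose carbonyl carbon C3 lies between two carbons. On one side, C2 bears a methyl group and is double-bonded to C9, which carries a methyl group and a hydrogen. On the other side, C6 is a methylene carbon bearing a hydroxyl group.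

Which bonds change? C6-C3 breaks and C6-C9 forms, which gives C6 a new partner, C9 in place of C3. C3-C2 rises to a double bond, and C2-C9 drops to a single bond. At the saddle point, the reacting atoms C6, C3, C2 and C9 form a ring of four atoms.

What is the product? It is a ketene, with adjacent double bonds running from C2 through C3 to the oxygen. C3 now bears C2 and the oxygen, C2 bears its methyl group and C9, and C9 is a stereocentre carrying a hydrogen, a methyl group, C2 and the hydroxymethyl group.

The two barriers are taken from the minimum at the reactant end of the path; one level serves throughout, B3LYP-D3(BJ)/def2-SVP in the gas phase, for geometries and harmonic frequencies too; in this class one molecule passes through the saddle point. Vibrations keep half a quantum each even at absolute zero: the zero-point energy; its change on the way to the saddle point goes into the barrier. For this step the calculation gives 82.7 kcal/mol in electronic energy and 80.1 kcal/mol with zero-point energy: its correction is -2.6 kcal/mol. Over 812 counted steps of the class: a median correction of -2.6 kcal/mol, -3.5 kcal/mol to -1.4 kcal/mol for four in five; this step's correction lies inside that range. Taking 2.6 kcal/mol off the electronic barrier of each of these steps gave the one with zero-point energy to within 1.2 kcal/mol in at least four cases in five: the margin to keep. Checked on this step itself: 80.1 kcal/mol from the rule, 80.1 kcal/mol from the calculation, a distance of 0.0 kcal/mol, inside the margin.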